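In `Cc1cccc([C:8](C)=[O+:9][BH-:6](C)C)c1>>Cc1cccc([C@@H:8](C)[O:9][B:6](C)C)c1`, the bond to be made is H6-C8 and the bond to be broken is B6-H6. As drawn, from left to right, this step is a hydride shift from boron to carbon in the Lewis adduct of a borane and a carbonyl compound. The reactant is one overall neutral molecule that carries two formal charges, a positive one on O9 and a negative one on B6. O9 is double-bonded to C8 and single-bonded to B6. B6 is four-coordinate, with H6, two methyl groups and O9 as its neighbours. C8 is three-coordinate and bears no hydrogen on this side; its neighbours are O9, a methyl group and a benzene ring. That ring carries one further methyl group, meta to C8. The product is a neutral molecule with no formal charges. C8-O9 drops to a single bond, and O9 stands between C8 and B6 with a single bond to each. C8 has four different neighbours, the former H6, O9, a methyl group and the ring, and is drawn as a stereocentre of one defined configuration. B6 is three-coordinate, with O9 and two methyl groups as its neighbours. A reaction energy is the difference between the reactant and the product, each at its lowest located minimum; all energies are electronic energies in the gas phase; one set of geometries, optimised at B3LYP-D3(BJ)/def2-SVP, serves both levels. This step's reaction energy reads -37.1 kcal/mol at B3LYP-D3(BJ)/def2-SVP and -36.5 kcal/mol at B3LYP-D3(BJ)/def2-TZVP, a shift of +0.6 kcal/mol. Within the class, over 253 counted steps, shifts run from +0.3 kcal/mol to +1.5 kcal/mol in eight cases of ten, with a median of +1.1 kcal/mol; this step, one of those counted, lies inside that span. Given a further step of the class, add 1.1 kcal/mol to the value at B3LYP-D3(BJ)/def2-SVP, and the result estimates that step's reaction energy at B3LYP-D3(BJ)/def2-TZVP, give or take 0.8 kcal/mol, that span's farthest reach from its median; such a margin covers the move from one level to the other and says nothing of the error left at the second. Applied to this step, the rule turns -37.1 kcal/mol into -36.0 kcal/mol (plus 1.1 kcal/mol); at B3LYP-D3(BJ)/def2-TZVP the calculation gives -36.5 kcal/mol, a gap of 0.5 kcal/mol, inside the margin.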